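How far along its path does the saddle point of this step lie, and does the step stand with its class?

Start with the bonds, read from the reaction as drawn, `C/[N:7]=[C:4](\C)[O:2][c:9]1ccc(F)cc1>>C[N:7]([C:4](C)=[O:2])[c:9]1ccc(F)cc1`: C9-N7 forms and C9-O2 breaks. As drawn, from left to right, this step is a Chapman rearrangement.

Let us walk through the atoms with the drawing in front of us. On the left stands one neutral molecule, an aryl imidate. Its chain runs from a methyl group to N7, from N7 by a double bond to C4, from C4 by a single bond to O2, and from O2 by a single bond to C9. C4 carries a methyl group of its own. C9 belongs to a benzene ring of six carbons. The two ring positions next to C9 bear hydrogen, and a fluorine sits on the ring carbon para to C9, which makes the whole group a para-fluorophenyl group.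

On the right stands one neutral molecule again, an amide built from the same atoms. C9 is now bonded to N7, and the bond between O2 and the ring is lost. N7 has three single bonds: to its methyl group, to C4 and to C9. C4 keeps its methyl group and has a double bond to O2.

So the ring carbon C9 changes partner, from O2 to N7. The chain between those two atoms has to answer in the drawing as well: C4-N7 drops to a single bond, and O2-C4 rises to a double bond. O2, C4 and N7 stay joined in one chain on both sides, and C9 sits on one end of that chain in the reactant and on the other end in the product. Both methyl groups and the fluorine stay on the atoms that carry them on the left.

The drawing gives the two ends of the path. What the structures leave open is where the two bonds at C9 stand at the saddle point between those ends.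

At B3LYP-D3(BJ)/def2-SVP in the gas phase: electronic energies, counted from the minimum at the reactant end of the path; a bond's progress is the share made of its change in Wiberg bond order between the path's two ends. The step has a barrier of 41.9 kcal/mol and a reaction energy of -18.9 kcal/mol. The saddle point has C9-N7 at 1.84 Å (bond order 0.51) and C9-O2 at 1.72 Å (bond order 0.56). 46%: so far, on the mean, the two forming and breaking bonds have come at the saddle point; over 144 steps of the class, computed alike, the median is 46%, and the middle eight tenths run from 45% to 47%: this step lies at that median. These steps split at their median reaction energy, -18.8 kcal/mol: the more downhill half has its saddle points at a median of 46%, the other half at 46%: within a point of each other: in this class the two halves do not part; this step is of the more downhill half. Three classes, computed alike and ordered by their median reaction energies, each with that median and, behind it, the median of how far the bonds have come at its saddle points: a 1,3-dipolar cycloaddition of an azide to an alkyne, 204 steps: -66.6 kcal/mol, 22%; this step's class, 144 steps: -18.8 kcal/mol, 46%; a [2+2] cycloreversion of a beta-lactam to an alkene and an isocyanate, 36 steps: +13.8 kcal/mol, 66%. In this step's class the bonds have come within one point of the class's median in eight of ten or more of the steps: so much to allow for on a next step of the class.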